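Look at the ring with me before anything else. The reactant `[O:7]1[CH2:9][NH:8][CH2:4]1` is a ring of four atoms as drawn: the oxygen O7, the methylene carbon C9, the nitrogen N8 with its one hydrogen, and the methylene carbon C4. Each carbon sits between the two heteroatoms, so O7 and N8 face each other across the ring. The products are `[NH:8]=[CH2:9]` and `[O:7]=[CH2:4]`. What has to happen to get there? C4-N8 breaks and C9-O7 breaks. C4-O7 rises to a double bond, and C9-N8 rises to a double bond. The four reacting atoms are the ring itself.

Now suppose you had nothing but these drawings. A forecaster in that position expected the two cleavages to be unequal partners. The forecaster reasoned that stretching C9-O7 would put positive charge on C9, where the lone pair of N8 could support it, and that the negative charge would sit on O7. It thought the other choice should be the poorer one, with the negative charge on nitrogen. The forecaster concluded that C9-O7 would change before C4-N8. It pictured a single transition state whose path would nevertheless run in two stages, an opening and then an unzipping. On the height, the forecaster argued that the opening of the small ring and the polar support should help, but that trading two sigma bonds for pi bonds would bring no great driving force. The forecaster judged that the step should be close to thermoneutral, and that the transition state would therefore be central.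

Let us walk the computed path from the reactant end. Two conventions come along. For the energies, barriers are counted from the minimum at the reactant end of the path; unless something else is named they are given in electronic energy, in the gas phase, at B3LYP-D3(BJ)/def2-SVP. For the bonds, by bond order is meant the Wiberg bond order in the IAO basis.

Where do the two breaking bonds stand on the way up? Compare the two lengths for yourself: 27% into the stretch of the path in which the bonds change, the electronic energy at B3LYP-D3(BJ)/def2-SVP in the gas phase stands at 37.0 kcal/mol above the minimum at the reactant end of the path; C4-N8 is 1.50 Å long (bond order 0.93), C9-O7 is 2.02 Å long (0.62).

How high is the top? The path's summit amounts to a 41.5 kcal/mol barrier in electronic energy above the minimum at the reactant end of the path at B3LYP-D3(BJ)/def2-SVP in the gas phase. A second single-point treatment on the same geometry gives a 43.1 kcal/mol barrier in electronic energy above the minimum at the reactant end of the path at ωB97M-V/def2-TZVP//B3LYP-D3(BJ)/def2-SVP in the gas phase. As for the height, the blind forecast of 45.0 kcal/mol for the barrier in electronic energy above the minimum at the reactant end of the path at B3LYP-D3(BJ)/def2-SVP in the gas phase came out 3.5 kcal/mol too high.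

And where on the path is that summit? The transition state lies at 40% of the stretch of the path in which the bonds change. Concerning its position, the blind forecast that the transition state would be central does not hold: judged by how far the bond changes have come, the transition state is early.

Keep your eye on C4-N8 now, on the far side of the summit: 49% into the stretch of the path in which the bonds change, the electronic energy at B3LYP-D3(BJ)/def2-SVP in the gas phase stands at 38.7 kcal/mol above the minimum at the reactant end of the path; C4-N8 is 1.62 Å long (bond order 0.68), C9-O7 is 2.30 Å long (0.22).

Which bond goes when? The blind forecast that C9-O7 would change before C4-N8 along the path holds: along the path C9-O7 changes before C4-N8.

One question remains, the overall form of the path. The forecast that the path would run in two stages does not hold: the path has a single stage.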